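I start at the reactant end of the path, with the two molecules as drawn. The reaction is `COC(=O)[N-:6]/[N+:7](C)=[N:2]/C.C/[CH:4]=[CH:1]\C>>COC(=O)[N:6]1[N:7](C)[N:2](C)[C@H:4](C)[C@@H:1]1C`. As drawn, from left to right, this step is a 1,3-dipolar cycloaddition of an azimine to an alkene.

I read the left partner atom by atom. Three nitrogens stand in a chain: N6, N7, N2. N6 is one end of that chain. It bears the formal negative charge and the methoxycarbonyl group. N7 is the middle atom. It bears the formal positive charge and a methyl group. N2 is the other end. It bears a methyl group and is joined to N7 by a double bond.

Now the right partner. It is an alkene with four carbons. C4 and C1 share the double bond, and each of them bears one methyl group.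

Then the product. I find a five-membered ring of three nitrogens and two carbons, with N6 bonded to C1 and N2 bonded to C4. So two bonds form: N2-C4 and N6-C1. N2-N7 drops to a single bond. C4-C1 drops to a single bond. The formal charges on N6 and N7 are gone as drawn.

That leaves two open matters. Where on the path does the transition state lie, and how high is it? And do N2-C4 and N6-C1 change together, or one after the other?

Now I walk the path, and I fix my terms. Unless something else is named, an energy here is an electronic energy at B3LYP-D3(BJ)/def2-SVP in the gas phase, and a barrier is counted from the complex of the two partners. By bond order is meant the Wiberg bond order in the IAO basis.

I watch two distances, from N2 to C4 and from N6 to C1, each with its bond order. In the calculation, at 25% of the stretch of the path in which the bonds change the electronic energy at B3LYP-D3(BJ)/def2-SVP in the gas phase is 11.3 kcal/mol above the complex of the two partners, with N2-C4 at 2.46 Å (bond order 0.14), N6-C1 at 2.42 Å (0.13).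

Next I look for the top of the climb. On the computed path, the transition state comes at 48% of the stretch of the path in which the bonds change. There the reacting atoms form a ring of five atoms, and the arrangement is endo. That saddle point carries a 15.0 kcal/mol barrier in electronic energy above the complex of the two partners at B3LYP-D3(BJ)/def2-SVP in the gas phase. Beside it stands a 19.7 kcal/mol barrier in electronic energy above the complex of the two partners at ωB97M-V/def2-TZVP//B3LYP-D3(BJ)/def2-SVP in the gas phase. Judged by how far the bond changes have come, the transition state is early.

Now the pair of new bonds. Along the path N2-C4 and N6-C1 change together. N2-C4 is half changed at 57% of the stretch of the path in which the bonds change, and N6-C1 is half changed at 58% of that stretch. The path runs in one stage.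

Past the top I read the same two distances and bond orders again. As computed, at 97% of the stretch of the path in which the bonds change the electronic energy at B3LYP-D3(BJ)/def2-SVP in the gas phase is 18.1 kcal/mol below the complex of the two partners, with N2-C4 at 1.60 Å (bond order 0.91), N6-C1 at 1.59 Å (0.89). The point at 97% of that stretch is not the path's end: its energy stands 12.5 kcal/mol above the minimum at the product end of the path. The calculation gives the step a reaction energy in electronic energy between the minima at the two ends of the path at B3LYP-D3(BJ)/def2-SVP in the gas phase that comes to -30.6 kcal/mol.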